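Notes to self, structures first: `C[N+:1]([C-:5](c1ccc(Br)cc1)[CH:8]=[CH2:2])=[CH2:4]>>C[N:1]1[C:5](c2ccc(Br)cc2)=[CH:8][CH2:2][CH2:4]1`. C5 carries a para-bromophenyl group and a vinyl group, and in that vinyl group C8 is the inner carbon and C2 the terminal methylene. Next to C5 stands N1, which carries a methyl group and a double bond to C4, a methylene carbon. The formal charges are plus on N1 and minus on C5, on neighbouring atoms, and the molecule as a whole is neutral. Read along the chain, the atoms run C4, N1, C5, C8, C2, with a methylene carbon at each end. Those two ends join: C4-C2 forms, and that new bond closes a ring through N1, C5 and C8. N1-C4 drops to a single bond and C8-C2 drops to a single bond. C5-C8 rises to a double bond, which leaves N1 and C5 without formal charges. The product is a five-membered nitrogen ring, and C2 and C4 are now its two neighbouring methylene carbons.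

For this reaction's class there is a card (the numbers of one class's reactions, counted together), made from 39 reactions that we computed ourselves; as drawn, each is a 1,5-electrocyclisation of a C-vinyl azomethine ylide; they all start from an N-methyl azomethine ylide with a CH2 end and with a vinyl group and a second group on its other carbon. All energies here are electronic, at ωB97M-V/def2-TZVP//B3LYP-D3(BJ)/def2-SVP in the gas phase, and a barrier is measured from the minimum at the reactant end of the path. Eight of ten barriers of the card lie between 6.1 kcal/mol and 8.2 kcal/mol; the median is 7.2 kcal/mol. The card's test on itself: each member is left out in turn and given the median of the others; the mean absolute error is 0.7 kcal/mol, and 97% of the estimates lie within two kcal/mol. Estimated from the other members alone, this reaction's barrier is 7.2 kcal/mol. Computed, this reaction's barrier comes to 7.1 kcal/mol. That lies inside the span of the card's middle eight tenths. At 0.1 kcal/mol too high, the estimate's miss is smaller than the card's mean error of 0.7 kcal/mol. At the saddle point, for C4-C2 eight of ten of the card's reactions have 2.44 Å to 2.48 Å, the card estimates 2.45 Å, and the calculation gives 2.45 Å.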